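Structures first, energies later. In `C/[CH:8]=[CH:1]/[CH:9]=[CH:6]/Cl.Fc1cc(F)cc([CH:4]=[O:7])c1>>C[C@@H:8]1[CH:1]=[CH:9][C@H:6](Cl)[O:7][C@@H:4]1c1cc(F)cc(F)c1`, C8 carries the methyl group and C6 the chlorine, while C4 carries the difluorophenyl ring and is double-bonded to O7. C8, C1, C9 and C6 make up a chain of two conjugated double bonds, with C8 and C6 at its ends. C8-C4 and C6-O7 form, closing a ring of six atoms that also holds C1 and C9. C1-C9 rises to a double bond, while C8-C1, C9-C6 and C4-O7 each drop to a single bond. The transition state on this path is endo.

As drawn, from left to right, this step is a hetero-Diels-Alder reaction of a diene with a heterodienophile.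

The forecaster reasoned that aldehydes were poor partners here without a catalyst. It reasoned that the carbonyl pi bond was strong and polar, and that its orbitals were poorly matched to an ordinary diene. The two fluorines should make C4 somewhat more electrophilic, which should help a little. The methyl group would activate the diene only weakly. The forecaster judged the barrier from these points. For the reaction energy, trading two pi bonds for two new single bonds should pay. The strong carbonyl pi bond given up should keep the gain below that of an all-carbon cycloaddition. The new carbon-oxygen bond beside the chlorine-bearing carbon was thought to be only moderately strong.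

Now the energies. From here on, energies are given in electronic energy at ωB97M-V/def2-TZVP//B3LYP-D3(BJ)/def2-SVP in the gas phase and a barrier is counted from the separated molecules, unless something else is named. The step has a barrier that comes to 23.0 kcal/mol in electronic energy above the separated molecules at ωB97M-V/def2-TZVP//B3LYP-D3(BJ)/def2-SVP in the gas phase. The blind forecast of 31.0 kcal/mol for the barrier in electronic energy above the separated molecules at ωB97M-V/def2-TZVP//B3LYP-D3(BJ)/def2-SVP in the gas phase came out 8.0 kcal/mol too high.

Note the zero, though. The two molecules also meet in a complex at the reactant end of the path, and the count can start there: the same step has a barrier that comes to 25.8 kcal/mol in electronic energy above the complex of the two partners at ωB97M-V/def2-TZVP//B3LYP-D3(BJ)/def2-SVP in the gas phase. The gap between the two zeros can also be read at the level of the geometries. Counted from the complex of the two partners the barrier in electronic energy at B3LYP-D3(BJ)/def2-SVP in the gas phase is 4.9 kcal/mol higher than counted from the separated molecules. The depth of the complex is no sharp number here: in a double-zeta basis close partners borrow each other's basis functions, and that lowers both the complex and the transition state by a few kcal/mol against the separated molecules.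

Next comes the level, with the geometries kept. With the saddle point and the minima on both sides kept as optimised at B3LYP-D3(BJ)/def2-SVP, the barrier in electronic energy above the separated molecules in the gas phase comes to 18.6 kcal/mol at B3LYP-D3(BJ)/def2-SVP, 18.9 kcal/mol at B3LYP-D3(BJ)/6-31G(d), 20.9 kcal/mol at M06-2X/6-311+G(d,p), 23.0 kcal/mol at ωB97X-D/6-311+G(d,p) and 23.0 kcal/mol at ωB97M-V/def2-TZVP. Now the shifts, one at a time. From B3LYP-D3(BJ)/def2-SVP to B3LYP-D3(BJ)/6-31G(d)//B3LYP-D3(BJ)/def2-SVP the barrier, counted from the separated molecules, moves by 0.3 kcal/mol: the two values count as about the same; both barriers are in electronic energy in the gas phase. From B3LYP-D3(BJ)/def2-SVP to M06-2X/6-311+G(d,p)//B3LYP-D3(BJ)/def2-SVP the barrier, counted from the separated molecules, rises by 2.3 kcal/mol; both barriers are in electronic energy in the gas phase. From B3LYP-D3(BJ)/def2-SVP to ωB97X-D/6-311+G(d,p)//B3LYP-D3(BJ)/def2-SVP the barrier, counted from the separated molecules, rises by 4.4 kcal/mol; both barriers are in electronic energy in the gas phase.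

Last for the barrier, one more set of shifts. At B3LYP-D3(BJ)/def2-SVP, in electronic energy, a conductor-like polarizable continuum model of acetonitrile in place of the gas phase moves the barrier, counted from the separated molecules, by 0.9 kcal/mol: the two values count as about the same. At B3LYP-D3(BJ)/def2-SVP, in electronic energy, a conductor-like polarizable continuum model of toluene in place of the gas phase moves the barrier, counted from the separated molecules, by 0.5 kcal/mol: the two values count as about the same. At B3LYP-D3(BJ)/def2-SVP, in electronic energy, the SMD (solvation model based on density) continuum model of toluene in place of the gas phase raises the barrier, counted from the separated molecules, by 1.3 kcal/mol.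

That leaves where the step leads. The step ends with a reaction energy that comes to -20.6 kcal/mol in electronic energy between the minima at the two ends of the path at ωB97M-V/def2-TZVP//B3LYP-D3(BJ)/def2-SVP in the gas phase. The step also has a reaction energy that comes to -17.1 kcal/mol in electronic energy between the minima at the two ends of the path at B3LYP-D3(BJ)/def2-SVP in the gas phase. The two sides show a reaction energy that comes to -23.4 kcal/mol in electronic energy between the separate, relaxed molecules of the two sides at ωB97M-V/def2-TZVP//B3LYP-D3(BJ)/def2-SVP in the gas phase. The blind forecast of -16.0 kcal/mol for the reaction energy in electronic energy between the separate, relaxed molecules of the two sides at ωB97M-V/def2-TZVP//B3LYP-D3(BJ)/def2-SVP in the gas phase came out 7.4 kcal/mol too high.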